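Student: The nitrile oxide can add to methylcyclopropene in two orientations; how do the two additions differ, and how high is each barrier?

Tutor: Let us begin with what the two paths share. The starting molecules are the same: `C[C:9]#[N+:2][O-:7]` and `C[C:3]1=[CH:5]C1`. In the nitrile oxide, C9, N2 and O7 stand in a row. In the cyclopropene a double bond joins C3 and C5. C3 bears the methyl group and C5 bears a hydrogen. In each path the carbon end C9 and the oxygen end O7 each bond to one of the two ring carbons, and the reacting atoms form a ring of five atoms at the transition state. In each path the triple bond drawn between C9 and N2 ends as a double bond, and the double bond of the cyclopropene ends as a single bond. Each product holds the new ring and the cyclopropane ring, which share an edge.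

Now the fork. In the methyl-bearing carbon at carbon path, C9-C3 forms and O7-C5 forms, giving `C[C:9]1=[N:2][O:7][C@H:5]2C[C@@:3]12C`. In the methyl-bearing carbon at oxygen path, C9-C5 forms and O7-C3 forms, giving `CC1=NO[C@@]2(C)C[C@@H]12`. Three questions are open. How close have the partners come at each saddle point? How is the charge spread over the reacting atoms there? How high is each barrier from the common zero?

Take the geometry to begin with. The optimised saddle point has C9-C3 at 2.29 Å and O7-C5 at 2.36 Å at the transition state of the methyl-bearing carbon at carbon path. Its rival shows C9-C5 at 2.27 Å and O7-C3 at 2.44 Å at the transition state of the methyl-bearing carbon at oxygen path. A word on terms is needed here: by bond order is meant the Wiberg bond order in the IAO basis, by charge the IAO charge, at B3LYP-D3(BJ)/def2-SVP. On where the saddle points lie along the way, the transition state is early in both paths. As for the two new bonds, at the transition state of the methyl-bearing carbon at carbon path, C9-C3 and O7-C5 are about equally far along.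

Next the charges, one atom at a time. For the nitrile oxide carbon, the charge on C9 at the transition state of the methyl-bearing carbon at oxygen path, 0.04 e, and that at the transition state of the methyl-bearing carbon at carbon path, 0.03 e, are about the same. The remaining reacting atoms carry a charge of -0.32 e on O7 at the transition state of the methyl-bearing carbon at carbon path, a charge of -0.02 e on C3 and a charge of -0.13 e on C5. In the other orientation the calculation finds a charge of -0.34 e on O7 at the transition state of the methyl-bearing carbon at oxygen path, together with a charge of 0.06 e on C3 and a charge of -0.20 e on C5.

Now we have arrived at the energies, and the convention comes before any of them: energies are given in electronic energy at ωB97M-V/def2-TZVP//B3LYP-D3(BJ)/def2-SVP in the gas phase, unless something else is named, and a barrier is counted from the separated molecules. What does ring formation return in each orientation? Here the reaction energy in electronic energy between the separate, relaxed molecules of the two sides at ωB97M-V/def2-TZVP//B3LYP-D3(BJ)/def2-SVP in the gas phase on the methyl-bearing carbon at carbon path, -71.8 kcal/mol, is higher than that on the methyl-bearing carbon at oxygen path, -74.0 kcal/mol.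

And the barriers themselves? In the calculation, from the methyl-bearing carbon at oxygen path to the methyl-bearing carbon at carbon path the barrier in electronic energy above the separated molecules at ωB97M-V/def2-TZVP//B3LYP-D3(BJ)/def2-SVP in the gas phase goes up by 2.2 kcal/mol, from 10.6 kcal/mol to 12.8 kcal/mol. At the level of the geometries, the barrier in electronic energy above the separated molecules at B3LYP-D3(BJ)/def2-SVP in the gas phase on the methyl-bearing carbon at oxygen path, 6.8 kcal/mol, is lower than that on the methyl-bearing carbon at carbon path, 8.8 kcal/mol. The verdict follows: the methyl-bearing carbon at oxygen path is favoured over the methyl-bearing carbon at carbon path, of the paths computed.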